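The structures as drawn are the place to begin: `C/[N:1]=[N+:6](\C)[N-:7]C(=O)C(F)(F)F.C[Se][CH:8]=[CH2:3]>>C[Se][C@H:8]1[N:1](C)[N:6](C)[N:7](C(=O)C(F)(F)F)[CH2:3]1`. In the chain of three nitrogens, N1 carries a methyl group, N6 in the middle carries another methyl group and the positive formal charge, and N7 carries the negative formal charge and a trifluoroacetyl group. In the alkene, C8 carries the methylseleno group and C3 is a methylene end. N1-C8 forms and N7-C3 forms, so the carbon with the methylseleno group ends up bonded to N1 and the methylene carbon to N7. N1-N6 drops to a single bond, and C8-C3 drops to a single bond. The ring of the product, as drawn, has five atoms: N1, N6, N7, C3 and C8.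

The step drawn here, read from left to right, is a 1,3-dipolar cycloaddition of an azimine to an alkene.

The saddle point of this step, which has the endo shape, and the minima on both sides were optimised at B3LYP-D3(BJ)/def2-SVP in the gas phase. Every other level below is a single point on those geometries. What does each of these levels do to the barrier, and how high is the barrier at each of them? What reaction energy does each one give?

What follows is electronic energy at B3LYP-D3(BJ)/def2-SVP in the gas phase wherever nothing else is named, with each barrier counted from the separated molecules.

The shifts come ahead of the barriers. Set against B3LYP-D3(BJ)/def2-SVP, B3LYP/6-31G(d)//B3LYP-D3(BJ)/def2-SVP raises the barrier, counted from the separated molecules, by 11.1 kcal/mol, both in electronic energy in the gas phase. The dispersion term comes next. At B3LYP-D3(BJ)/def2-SVP, in electronic energy, the D3(BJ) dispersion term lowers the barrier, counted from the separated molecules, by 11.0 kcal/mol. One further shift remains. Set against B3LYP-D3(BJ)/def2-SVP, M06-2X/def2-TZVP//B3LYP-D3(BJ)/def2-SVP raises the barrier, counted from the separated molecules, by 9.8 kcal/mol, both in electronic energy in the gas phase.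

Now the barriers themselves, in the same order of levels. On the geometries optimised at B3LYP-D3(BJ)/def2-SVP, the saddle point's and those of the minima on both sides, the barrier in electronic energy above the separated molecules in the gas phase comes to 4.6 kcal/mol at B3LYP-D3(BJ)/def2-SVP, 15.8 kcal/mol at B3LYP/6-31G(d), 15.7 kcal/mol at B3LYP/def2-SVP and 14.4 kcal/mol at M06-2X/def2-TZVP.

What remains is the energy of the whole step, from the separate reactants to the ring as drawn. For the geometry's own level, the calculation arrives at a reaction energy of -42.9 kcal/mol in electronic energy between the separate, relaxed molecules of the two sides at B3LYP-D3(BJ)/def2-SVP in the gas phase. In the same order of levels as before, the next entry is a reaction energy of -33.3 kcal/mol in electronic energy between the separate, relaxed molecules of the two sides at B3LYP/6-31G(d)//B3LYP-D3(BJ)/def2-SVP in the gas phase. Beside it stands a reaction energy of -33.8 kcal/mol in electronic energy between the separate, relaxed molecules of the two sides at B3LYP/def2-SVP//B3LYP-D3(BJ)/def2-SVP in the gas phase. The last of the four is a reaction energy of -40.5 kcal/mol in electronic energy between the separate, relaxed molecules of the two sides at M06-2X/def2-TZVP//B3LYP-D3(BJ)/def2-SVP in the gas phase.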